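Start with the drawing, and with the groups on and next to the atoms that react: `CC(C)(C)[C:3]1=[CH:6][C@H:9]2O[C@@H:4]1[CH:7]=[CH:8]2>>CC(C)(C)[c:3]1[cH:6][cH:9]o[cH:4]1.[CH:8]#[CH:7]`. As drawn, from left to right, this step is a retro-Diels-Alder loss of an alkyne from a 7-oxanorbornadiene to a furan. What sits at C4 and C9? Each carries one hydrogen and the bridging oxygen, and C7 and C8 carry one hydrogen each. What lies next to them? Beside C4 you find C3, which bears the tert-butyl group; beside C9 you find C6, which bears a hydrogen. On the left you have one bicyclic molecule, `CC(C)(C)[C:3]1=[CH:6][C@@H:9]2[CH:8]=[CH:7][C@H:4]1O2`, with C4 and C9 as its bridgeheads. Three links join them: the oxygen, the double-bonded pair C3 and C6, and the double-bonded pair C7 and C8. And on the right? You have two molecules: a furan, `CC(C)(C)[c:3]1[cH:6][cH:9]o[cH:4]1`, with the tert-butyl group on C3, and acetylene, `[CH:8]#[CH:7]`, made of C7 and C8. The furan ring has five members, four carbons and one oxygen. Which bonds are gone? C9-C8 and C4-C7 break. Which are new? The right side holds no bonded pair of atoms that was unbonded on the left. As drawn, C9-C6 rises to a double bond. C3-C4 rises to a double bond. C6-C3 drops to a single bond. C7-C8 rises to a triple bond. All energies are electronic energies in the gas phase; reaction energies are differences between the separate, relaxed molecules of the two sides; both levels are run on one set of geometries, from B3LYP-D3(BJ)/def2-SVP. From M06-2X/def2-TZVP to ωB97M-V/def2-TZVP this step's reaction energy goes from 12.5 kcal/mol to 16.5 kcal/mol, a shift of +4.0 kcal/mol. Within the class, over 242 counted steps, shifts run from +3.7 kcal/mol to +5.5 kcal/mol in eight cases of ten, with a median of +4.5 kcal/mol; this step is among those counted and lies inside that span. For a further step in this class, the estimate of the reaction energy at ωB97M-V/def2-TZVP is the value at M06-2X/def2-TZVP plus 4.5 kcal/mol, give or take 1.0 kcal/mol, that span's farthest reach from its median; it is the shift's spread that the margin measures: how near either level comes to the true value is another matter. Worked on this step, 12.5 kcal/mol plus 4.5 kcal/mol makes 17.0 kcal/mol; the calculation at ωB97M-V/def2-TZVP has 16.5 kcal/mol, 0.5 kcal/mol away, inside the margin.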